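The bonds at stake in `c1(c(c(c(F)c([N+]([O-])=O)[c:2]1[O-:3])F)OCc1ccc2ccccc2c1)F.C=C[CH2:5][Br:6]>>c1cccc2c1cc(cc2)COc1c(F)c(c([N+]([O-])=O)[c:2](c1F)[O:3][CH2:5]C=C)F.[Br-:6]` are two: O3-C5 forms and C5-Br6 breaks. In kind, the step is a displacement of halide from an alkyl halide by an aryloxide. In the reactants O3 carries the negative formal charge and is bonded to the ring carbon C2, whose ring also bears a nitro group and three fluorines; C5 is the methylene carbon of the allyl bromide, bonded to Br6. In the products O3 is bonded to both C2 and C5, and Br6 stands alone as bromide.

How high does the saddle point between these pictures stand? Is that height one number or several? In which kind of energy is it told, and from where is it counted?

To begin on these questions, numbers mean gas-phase electronic energy, measured from the separated molecules, if nothing else is said. A neural network potential named OrbMol v2 yielded energies and structures. In that setting this step has a barrier of 4.9 kcal/mol, in electronic energy, above the separate molecules. The path was followed from one starting conformer.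

What becomes of this number once the vibrations enter? The treatment of low modes after Grimme gives each vibration an entropy between that of a harmonic oscillator and that of a free rotor, the closer to the rotor the softer the vibration, while zero-point energy and enthalpy stay harmonic. Free energy built on that treatment gives the step a barrier of 18.7 kcal/mol, in free energy (Grimme's treatment of low modes, 298 K, 1 atm), above the separated molecules. The barrier measured from the separate molecules climbs by 13.8 kcal/mol as free energy is used instead of electronic energy.

From where is the barrier counted? Two partners offer two zeros: the molecules apart, as used so far, and the two partners bound as one pair. The second zero gives a barrier of 17.1 kcal/mol, in electronic energy, above the complex of the two partners. Counting from the partners' complex instead of the separate molecules puts 12.2 kcal/mol on the electronic barrier. The counterpart in the other kind of energy is a barrier of 17.4 kcal/mol, in free energy, above the complex of the two partners. The potential stands in for ωB97M-V with def2-TZVPD.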